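The forecaster thought of an enamine carbon attacking an aldehyde carbon on seeing `c1ccc([C@@H]2CC(c3ccc4ccccc4c3)=NN2C[CH:11]=[O:7])cc1.C/[CH:8]=[CH:2]/[N:6]1CCC[C@H]1[C:9](=O)[OH:4]>>C[C@H:8]([C@H:11](CN1N=C(c2ccc3ccccc3c2)C[C@H]1c1ccccc1)[OH:7])/[CH:2]=[N+:6]1/CCC[C@H]1[C:9](=O)[O-:4]`. As drawn, the step is an addition of a proline enamine to an aldehyde.

In the reactants C11 is the aldehyde carbon, double-bonded to O7 and joined to a methylene group on a ring nitrogen. C8 carries the methyl group and is double-bonded to C2, and C2 is joined to N6 of the proline ring. H4 sits on O4 of the acid group. In the product C11-C8 is a new bond and the former H4 sits on O7. C2-C8 and O7-C11 have each dropped to a single bond and N6-C2 has risen to a double bond. N6 carries a positive formal charge and O4 a negative one.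

The forecaster reasoned that C8 would attack C11 while the acid handed H4 to O7. It judged that the aldehyde would be easy to attack with only a methylene group beside it. The forecaster argued that a charge-separated product would be poorly stabilised in the gas phase, so the transition state should be late. The carbon-carbon distance should then be short for an addition. The forecaster expected charge on O7 to push the proton across strongly. H4 should be shared between O4 and O7, with H4-O4 clearly stretched.

For the barrier, the forecaster counted on the close contact between acid and aldehyde. It also counted on contact between the large aromatic substrate and the proline ring. These gains should pay back much of the cost of changing the bonds. Charge separation in the gas phase should keep that cost from being low. The forecaster concluded that the net barrier would stay positive.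

OrbMol v2 (a neural network potential) supplied both energies and geometries. Values are gas-phase electronic energy, measured from the separate molecules.

For the step as drawn the computation yields a reaction energy of -14.3 kcal/mol, between the separated, relaxed molecules of the two sides. The climb to the saddle point comes out as a barrier of 3.0 kcal/mol. The blind guess of 4.0 kcal/mol for the barrier turned out 1.0 kcal/mol too high. The path was followed from one initial conformer.

Now the geometry. The forming carbon-carbon bond shows C11-C8 at 1.94 Å at the transition state. The forecast of 2.05 Å for C11-C8 lay 0.11 Å too long. The finished bond has C11-C8 of length 1.57 Å at the path's end.

GFN2-xTB gave the bond orders, of Wiberg's kind. The carbon framework gives a bond order of 0.47 for C11-C8 in the transition state, a bond order of 1.35 for C2-C8 and a bond order of 1.41 for N6-C2. The two oxygen sites give a bond order of 1.41 for O7-C11 and a bond order of 1.26 for O4-C9.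

The proton remains. Toward O7 the structure shows a bond order of 0.21 for O7-H4 and an O7-H4 distance of 1.41 Å in the transition structure. The finished bond to O7 has O7-H4 of length 0.98 Å at the product end of the path. The acid itself starts with H4-O4 measuring 0.98 Å at the reactant end. The bond to O4 at the saddle point shows a bond order of 0.63 for H4-O4 in the transition structure and an H4-O4 distance of 1.06 Å in the transition state. The guess of 1.25 Å for H4-O4 proved 0.19 Å too long. The potential was fitted to ωB97M-V/def2-TZVPD. One shift fitted to DFT on like steps lowered the energy of the saddle point by three tenths of a kcal/mol. Zero-point energy is not part of the electronic energies, while a hydrogen moves in this step.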